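Bonds to make and break, by label, in `c1coc(-c2cc[n:6]cc2)c1.C[C:1](=[O:9])[O:3][OH:2]>>c1coc(-c2cc[n+:6]([O-:2])cc2)c1.C[C:1]([OH:9])=[O:3]`: N6-O2 and H2-O9 form, O2-H2 and O2-O3 break. As drawn, from left to right, this step is an oxidation of a pyridine at nitrogen to its N-oxide by a peracid.

The pyridine is a six-membered ring with N6 as its one ring nitrogen. N6 is neutral as drawn and bonded to two ring carbons alone, each of which bears a single hydrogen. The ring carbon opposite N6 carries a furan ring, a five-membered ring with one oxygen, attached through the furan carbon next to that oxygen. The peracid is peracetic acid: C1 carries a methyl group, a double bond to O9 and a single bond to O3, and the chain runs on from O3 through O2 to H2. O2 passes from O3 to N6. In the oxidised ring N6 bears a formal plus charge and O2 a formal minus charge, with N6 as the sole bonding partner of O2. H2 passes from O2 to O9, the carbonyl oxygen of the peracid. The C1-O9 bond drops to a single bond, and the O3-C1 bond rises to a double bond. The second product is acetic acid, in which O9 carries the former H2 and O3 is the carbonyl oxygen.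

Every barrier here is an electronic energy at B3LYP-D3(BJ)/def2-SVP; barriers are heights above the separated molecules; a solvent model enters by single points alone, on the geometries optimised in the gas phase. In the gas phase this step's barrier is 11.7 kcal/mol; in a conductor-like polarizable continuum model of acetonitrile it is 7.0 kcal/mol, a shift of -4.7 kcal/mol with the change of medium. Across the 56 steps counted in this class, the median of the shifts is -4.6 kcal/mol, and -5.3 kcal/mol to -3.6 kcal/mol is the span of eight in ten; this step, itself counted, lies within that span. If a further step of this class is in question, take 4.6 kcal/mol off the value in the gas phase, and the result estimates that step's barrier in the conductor-like model of acetonitrile; the margin that goes with the estimate is 1.0 kcal/mol (so far does the span reach from its median); that margin is on the change of medium alone. On the present step 11.7 kcal/mol less 4.6 kcal/mol comes out at 7.1 kcal/mol; in the conductor-like model of acetonitrile the calculation finds 7.0 kcal/mol, and that leaves 0.1 kcal/mol, inside the margin; without the 4.6 kcal/mol of the rule the gap is 4.7 kcal/mol.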